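Start with the drawing: `[CH2:5]=[S+:7][O-:6].C/[CH:9]=[CH:1]\c1cccc([N+](=O)[O-])c1>>C[C@H:9]1[O:6][S:7][CH2:5][C@H:1]1c1cccc([N+](=O)[O-])c1`. C1 carries the aryl ring, whose nitro group stands meta, and C9 carries a methyl group. These two groups sit cis across the C1-C9 double bond. On the other partner, C5 is a methylene end, S7 is the middle atom and O6 is the far end. C5-C1 and O6-C9 form. C1-C9 drops to a single bond, and so does C5-S7. The product is a five-membered ring made of O6, S7, C5, C1 and C9.

The step drawn here, read from left to right, is a 1,3-dipolar cycloaddition of a sulfine (a thiocarbonyl oxide) to an alkene.

The forecaster pictured a concerted addition onto a moderately hindered unactivated alkene. It reasoned that the cis pair of groups should raise the barrier somewhat. The forecaster expected two strong new single bonds in place of two weaker pi bonds to release plenty of energy. It reasoned that the weak sulfur-oxygen bond in the ring would give some of that back. The loss of conjugation between aryl ring and alkene should cost a share too. The forecaster concluded that the step should be clearly exothermic on balance.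

Now the numbers: the level is ωB97M-V/def2-TZVP//B3LYP-D3(BJ)/def2-SVP in the gas phase and the energies are given in electronic energy, unless something else is named; a barrier is counted from the separated molecules. The calculation finds a 19.5 kcal/mol barrier in electronic energy above the separated molecules at ωB97M-V/def2-TZVP//B3LYP-D3(BJ)/def2-SVP in the gas phase. The blind forecast of 22.0 kcal/mol for the barrier in electronic energy above the separated molecules at ωB97M-V/def2-TZVP//B3LYP-D3(BJ)/def2-SVP in the gas phase lies 2.5 kcal/mol over the calculated value.

That count is one choice of zero. The other zero is the point where the partners have already met, and from there the climb comes out as a 25.8 kcal/mol barrier in electronic energy above the complex of the two partners at ωB97M-V/def2-TZVP//B3LYP-D3(BJ)/def2-SVP in the gas phase. Counted from the complex of the two partners the barrier in electronic energy at B3LYP-D3(BJ)/def2-SVP in the gas phase is 9.7 kcal/mol higher than counted from the separated molecules. One caution: in a basis of this size each partner borrows the other's basis functions once the two are close, which lowers the complex and the transition state by a few kcal/mol against the separated molecules (basis-set superposition).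

Next question: what does the method do to the number? Keeping the structures of the saddle point and of the minima on both sides as B3LYP-D3(BJ)/def2-SVP gave them, the barrier in electronic energy above the separated molecules in the gas phase is 8.4 kcal/mol at B3LYP-D3(BJ)/def2-SVP, 9.1 kcal/mol at B3LYP-D3(BJ)/6-31G(d), 19.5 kcal/mol at M06-2X/def2-TZVP, 15.9 kcal/mol at PBE0-D3(BJ)/def2-TZVP and 19.5 kcal/mol at ωB97M-V/def2-TZVP. Taking the shifts one at a time, going from B3LYP-D3(BJ)/def2-SVP to B3LYP-D3(BJ)/6-31G(d)//B3LYP-D3(BJ)/def2-SVP, in electronic energy in the gas phase, moves the barrier, counted from the separated molecules, by 0.7 kcal/mol, which counts as about the same. Next in the row, going from B3LYP-D3(BJ)/def2-SVP to M06-2X/def2-TZVP//B3LYP-D3(BJ)/def2-SVP, in electronic energy in the gas phase, raises the barrier, counted from the separated molecules, by 11.1 kcal/mol. For the last of the three, going from B3LYP-D3(BJ)/def2-SVP to PBE0-D3(BJ)/def2-TZVP//B3LYP-D3(BJ)/def2-SVP, in electronic energy in the gas phase, raises the barrier, counted from the separated molecules, by 7.5 kcal/mol.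

Continuum solvent comes last. With the first solvent, going from the gas phase to a conductor-like polarizable continuum model of acetonitrile at B3LYP-D3(BJ)/def2-SVP, in electronic energy, raises the barrier, counted from the separated molecules, by 1.7 kcal/mol, and going from the gas phase to the SMD (solvation model based on density) continuum model of acetonitrile at B3LYP-D3(BJ)/def2-SVP, in electronic energy, raises the barrier, counted from the separated molecules, by 1.1 kcal/mol. Then the second solvent: going from the gas phase to a conductor-like polarizable continuum model of toluene at B3LYP-D3(BJ)/def2-SVP, in electronic energy, moves the barrier, counted from the separated molecules, by 0.9 kcal/mol, which counts as about the same, while going from the gas phase to the SMD (solvation model based on density) continuum model of toluene at B3LYP-D3(BJ)/def2-SVP, in electronic energy, moves the barrier, counted from the separated molecules, by 0.9 kcal/mol, which counts as about the same.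

Where does the step lead? The path ends with a -28.6 kcal/mol reaction energy in electronic energy between the minima at the two ends of the path at ωB97M-V/def2-TZVP//B3LYP-D3(BJ)/def2-SVP in the gas phase. The geometry run gives a -33.1 kcal/mol reaction energy in electronic energy between the minima at the two ends of the path at B3LYP-D3(BJ)/def2-SVP in the gas phase. The separated species give a -38.3 kcal/mol reaction energy in electronic energy between the separate, relaxed molecules of the two sides at ωB97M-V/def2-TZVP//B3LYP-D3(BJ)/def2-SVP in the gas phase. The blind forecast of -24.0 kcal/mol for the reaction energy in electronic energy between the separate, relaxed molecules of the two sides at ωB97M-V/def2-TZVP//B3LYP-D3(BJ)/def2-SVP in the gas phase lies 14.3 kcal/mol over the calculated value.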